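Two bonds form and two break in `[H]/N=[CH:9]\[CH2:6]C1(C)CO1.C[OH:2]>>[H]/N=[CH:9]\[O:2]C.CC1([CH3:6])CO1`: C6-H2 and C9-O2 form, H2-O2 and C6-C9 break. A class here gathers steps in which the same bonds change; in this step a carbon-hydrogen bond forms, a carbon-oxygen bond forms, a carbon-carbon bond breaks and a hydrogen-oxygen bond breaks; its fellow members are steps that start from two molecules, from a public data set, recomputed here. Membership goes by the changing bonds and by which of them share an atom, not by what else the molecules bear; the largest member has 10 non-hydrogen atoms. The larger reactant is an imine: C9 bears one hydrogen, a double bond to a nitrogen with a hydrogen of its own, and a single bond to the methylene carbon C6. C6 joins this unit to a quaternary carbon of an epoxide, a three-membered ring of two carbons and one oxygen. That ring carbon also bears a methyl group, and the other ring carbon is a methylene. The partner is methanol, whose oxygen O2 bears a methyl group and H2. At the saddle point, C6, C9, O2 and H2 form a ring of four atoms. Two molecules leave the step. New in the imine product is the methoxy group on C9, which now bears O2, its hydrogen and the double bond to nitrogen. New in the epoxide product is a second methyl group on the quaternary ring carbon: C6 now bears three hydrogens, the former H2 among them. Both barriers are electronic energies in the gas phase, counted from the separated molecules, on geometries from B3LYP-D3(BJ)/def2-SVP. This step's barrier is 79.6 kcal/mol at M06-2X/def2-TZVP and 79.4 kcal/mol at ωB97M-V/def2-TZVP: it moves by -0.2 kcal/mol. The 69 steps of its class computed alike show -0.3 kcal/mol in the median for that change, eight of ten between -1.3 kcal/mol and +0.2 kcal/mol: this step lies inside that span. In the median the class hardly moves, by -0.3 kcal/mol: what matters is the allowance; what carries over to a next step computed alike is the barrier at M06-2X/def2-TZVP plus the class's median, with an allowance of 1.0 kcal/mol, as an estimate of the barrier at ωB97M-V/def2-TZVP: it held in eight of ten or more of these steps. Taken as it is, this step's barrier at M06-2X/def2-TZVP misses the one at ωB97M-V/def2-TZVP by 0.2 kcal/mol; with the median added the sum reads 79.3 kcal/mol and misses by 0.1 kcal/mol: within the allowance. The 69 steps counted include this step.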